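What catches the eye in `Clc1ccc([C@H:5]([F:3])[CH2:8][SiH3:9])cc1>>[F:3][SiH3:9].Clc1ccc([CH:5]=[CH2:8])cc1` is a fluorine on C5 and a silyl group on C8, two neighbouring carbons. As drawn, from left to right, this step is a four-centre beta-elimination of a 2-substituted ethylsilane. C5 also carries a hydrogen and the benzene ring, and the ring has a chlorine para to C5. C8 is a methylene, and the silicon carries three hydrogens. Reading across the arrow, Si9-F3 forms, Si9-C8 and C5-F3 break, and C8-C5 rises to a double bond.

The forecaster reasoned that the silyl group and the fluorine would leave together in a single move. It expected positive charge to gather on the benzylic carbon C5 as the carbon-fluorine bond stretched. The aryl ring should ease that charge through conjugation, and the barrier should come out lower than for a plain alkyl case. The forecaster thought the para chlorine would have a small, slightly unfavourable net effect. It assumed the silyl group on the next carbon would help C5 as well. The forecaster judged that the four-centre arrangement would still cost energy at silicon and at both carbons. From these points it arrived at a figure for the barrier.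

The forecaster turned next to the saddle point. The carbon-fluorine bond should be well stretched there. The forecaster expected the silicon-fluorine bond to be substantially made by then, since silicon would readily accept a fifth partner early. It reasoned that both distances would lie roughly midway between their reactant and product values, and it concluded that the transition state would be central.

Now for the calculation, starting with the energy. Throughout, the level is ωB97M-V/def2-TZVP//B3LYP-D3(BJ)/def2-SVP in the gas phase, the energies are given in electronic energy and a barrier is counted from the minimum at the reactant end of the path, unless something else is named. The climb from the fluoride comes out as a barrier of 29.3 kcal/mol at ωB97M-V/def2-TZVP//B3LYP-D3(BJ)/def2-SVP in the gas phase, in electronic energy, above the minimum at the reactant end of the path. The blind forecast of 30.0 kcal/mol for the barrier in electronic energy above the minimum at the reactant end of the path at ωB97M-V/def2-TZVP//B3LYP-D3(BJ)/def2-SVP in the gas phase was 0.7 kcal/mol too high, which counts as a hit. The energy balance of the whole step comes to a -18.5 kcal/mol reaction energy at ωB97M-V/def2-TZVP//B3LYP-D3(BJ)/def2-SVP in the gas phase, in electronic energy, between the minima at the two ends of the path.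

The geometry comes next, beginning with the bond to fluorine on the carbon side. The optimised structures have C5-F3 measuring 1.39 Å at the reactant end of the path, then C5-F3 measuring 1.94 Å at the transition state. The forecast of 1.95 Å for C5-F3 was 0.01 Å too long, which counts as a hit. The new bond to silicon appears at the saddle point with Si9-F3 measuring 1.88 Å. The forecast of 1.95 Å for Si9-F3 was 0.07 Å too long, which counts as a hit. In the finished silyl fluoride the calculation has Si9-F3 measuring 1.64 Å at the product end of the path. The bond that joins silicon to the chain starts with Si9-C8 measuring 1.90 Å at the reactant end of the path, then Si9-C8 measuring 2.06 Å at the transition state.

For the electronic picture of the same points, the bond orders are of Wiberg's kind, in the IAO basis and the charges are IAO charges, at B3LYP-D3(BJ)/def2-SVP. Fluorine carries -0.33 e on F3 at the reactant end of the path, then -0.52 e on F3 at the transition state. Silicon carries 0.62 e on Si9 at the reactant end of the path, then 0.78 e on Si9 at the transition state.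

The saddle point itself has an Si9-F3 bond order of 0.34, an Si9-C8 bond order of 0.60 and a C5-F3 bond order of 0.29. Between the two carbons stands a C8-C5 bond order of 1.26. The bond order of Si9-C8 at the transition state, 0.60, is larger than that of C5-F3, 0.29.

How far has each bond come by this point? Si9-F3 has made 48% of its change in bond order at the transition state. Si9-C8 has made 35% of its change in bond order, and C5-F3 has made 66% of its change in bond order. At the transition state, Si9-C8 is less advanced than C5-F3, and along the path Si9-C8 lags behind C5-F3. The calculation reports a synchronicity of 0.83 at the transition state. The path runs in one stage. The three forming and breaking bonds have made 50% of their change in bond order on average at the transition state. The blind forecast that the transition state would be central holds: the saddle point is central.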